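In `CC(C)(c1ccc(F)cc1)[S@H+:6][SiH2-:7]>>CC(C)(c1ccc(F)cc1)[S:6][SiH3:7]`, the left-hand structure has sulfur S6 on a tertiary carbon, and that carbon bears two methyl groups and a phenyl ring with fluorine para to the point of attachment. As drawn, from left to right, this step is a shift of a hydrogen from sulfur to silicon in the Lewis adduct of a silylene with a single thiol molecule, the second half of the insertion into the S-H bond, computed in the gas phase. The carbon next to S6 carries no hydrogen, and the one hydrogen on S6 is H6. In the reactant `CC(C)(c1ccc(F)cc1)[S@H+:6][SiH2-:7]`, S6 has three bonds, to the tertiary carbon, to Si7 and to H6, and it carries a formal positive charge. Si7 carries a formal negative charge, and its neighbours are S6 and two hydrogens of its own. These two formal charges stand on directly bonded atoms, and the molecule as drawn is neutral overall. The reacting hydrogen H6 is bonded to S6 on the left of the arrow and to Si7 on the right, and these two partners are neighbours. One bond breaks and one bond forms: S6-H6 breaks, and Si7-H6 forms. In the product `CC(C)([S:6][SiH3:7])c1ccc(F)cc1`, the new bond is Si7-H6, Si7 bears three hydrogens and no formal charge, and S6 carries no formal charge, its neighbours being the tertiary carbon and Si7. Measured from the reactant at its lowest located minimum, the two barriers share one level, B3LYP-D3(BJ)/def2-SVP, which also gave geometries and harmonic frequencies; the gas counts as ideal, 1 atm, 298.15 K; in this class one molecule passes through the saddle point. To the electronic barrier are added the changes in zero-point energy and thermal enthalpy and the entropy term, which is minus the temperature times the change in entropy. This step's barrier is 17.8 kcal/mol in electronic energy and 15.8 kcal/mol in free energy: a correction of -2.0 kcal/mol. The median of the corrections over 141 counted steps of this class is -2.2 kcal/mol; between -2.8 kcal/mol and -1.7 kcal/mol lie four of five; the step told here lies inside that range. To estimate a further step of this class, take 2.2 kcal/mol off its electronic barrier and expect to be within 0.6 kcal/mol, as for at least four in five counted steps. Tried on this step: 17.8 kcal/mol with 2.2 kcal/mol taken off comes to 15.6 kcal/mol; the calculation gives 15.8 kcal/mol: 0.2 kcal/mol off, inside the margin.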